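The question: which bonds change in the step `C/[C:1](=[CH:7]/[C:6](C(F)(F)F)=[O:4])[O:8][C:2](=O)c1cccc(C#N)c1>>C[C:1](/[CH:7]=[C:6](/C(F)(F)F)[O:4][C:2](=O)c1cccc(C#N)c1)=[O:8]`, and how high is its barrier in the calculation?

On the left, C1 carries a methyl group, O8 and a double bond to C7. C7 bears one hydrogen and is joined to C6, and C6 carries a trifluoromethyl group and a double bond to O4. O8 is the ester oxygen: its other neighbour is C2, the carbonyl carbon of a benzoyl group whose ring holds a cyano group in the meta position. C2 has a carbonyl oxygen of its own, which carries no label and stays on C2 on both sides of the arrow. O4 and O8 are linked through the chain of C6, C7 and C1, and as drawn O8 stands on the same side of the C7-C1 double bond as C6.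

On the right, the benzoyl group sits on the other oxygen. The new bond O4-C2 forms and O8-C2 breaks, so C2 passes from O8 to O4 in this one step. The chain between the two oxygens answers at both ends. At the methyl end, C1-O8 rises to a double bond and C7-C1 drops to a single bond, which leaves an acetyl group. At the trifluoromethyl end, C6-C7 rises to a double bond and O4-C6 drops to a single bond, which leaves O4 as the ester oxygen, on the same side of the new double bond as C1. No atom enters or leaves, so reactant and product are isomers: the ketone carbonyl has changed places with the ester oxygen along the chain.

Each number in a solvent rests on single points at the gas-phase geometries, in electronic energy at B3LYP-D3(BJ)/def2-SVP, and is set against the gas phase; the barrier is counted from the minimum at the reactant end of the path; up to 0.5 kcal/mol counts as about the same. For the transfer of C2 from O8 to O4, the calculation gives a barrier of 15.7 kcal/mol in the gas phase. Acetonitrile raises the barrier by 0.7 kcal/mol in the conductor-like model and raises it by 0.5 kcal/mol in SMD: the second counts as about the same as in the gas phase. Toluene raises the barrier by 0.4 kcal/mol in the conductor-like model and raises it by 0.2 kcal/mol in SMD: both count as about the same as in the gas phase. The cyano group and the trifluoromethyl group keep their places on the ring and on C6 on both sides of the arrow. In the conductor-like model the barrier comes out about the same in acetonitrile and in toluene: 0.3 kcal/mol apart. By charge is meant the IAO charge. The labelled atoms are C2, the carbonyl carbon of the benzoyl group, the two oxygens O4 and O8, and the chain carbons C1, C7 and C6: at them O4-C2 forms, O8-C2 breaks, C6-C7 and C1-O8 each rise to a double bond, and O4-C6 and C7-C1 each drop to a single bond. At the transition state the labelled atoms bear 0.14 e more charge, signs aside, than at the reactant end of the path. Take 100 steps computed alike whose labelled atoms bear over 0.10 e more charge, signs aside, at the transition state: acetonitrile in the conductor-like model lowers the barrier in 62 of them, leaves it about the same in 21 and raises it in 17; this step is among the 17 with the higher barrier; in SMD acetonitrile leaves this step's barrier about the same.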